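What can be trusted before any calculation? The drawing alone, so start with the groups on the reacting atoms in `CC(=O)/[CH:4]=[N+:9](\C)[CH2-:8].C[C:1](C=O)=[CH2:2]>>CC(=O)[C@@H:4]1[N:9](C)[CH2:8][CH2:2][C@@:1]1(C)C=O`. C4 carries an acetyl group and one hydrogen, and it is joined to N9. N9 carries a methyl group, and C8 is a bare methylene end. On the other molecule, C1 bears a methyl group and a formyl group, while C2 is a methylene end. The step drawn here, read from left to right, is a 1,3-dipolar cycloaddition of an azomethine ylide to an alkene. Partner A is `[CH2-:8]/[N+:9](C)=[CH:4]/C(C)=O`, which bears C4, C8 and N9, and partner B is `[CH2:2]=[C:1](C)C=O`, which bears C1 and C2. C4-C1 and C8-C2 are the two bonds that form, and C1-C2 and C4-N9 each drop to a single bond. The product is drawn with a five-membered ring that holds one nitrogen. The transition state at issue is the exo one, with formyl as the reference group.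

What could be said from the structures alone? The forecaster reasoned that the acetyl group would pull density toward itself and leave C4 the less reactive end of partner A. It expected C8 to be the nucleophilic end. The forecaster reasoned that the formyl group would leave C2 as the electrophilic site of partner B. The forecaster concluded that C8-C2 should be further along than C4-C1 at the transition state. It reasoned that C4-C1 would still be long there because it joins two substituted carbons. The forecaster also judged that the barrier would have to carry the cost of bringing two molecules together.

Now the tests, one at a time. Does the path pass through any intermediate stop? The path has a single stage. Is the structure at the top a true saddle point? The calculation finds a single imaginary frequency of 284i cm-1.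

How far apart are the reacting atoms there? The optimised structure has lengths of 2.77 Å for C4-C1 and 2.23 Å for C8-C2 at the transition state. Taking C4-C1 by itself, the forecast of 2.55 Å for C4-C1 came out 0.22 Å too short. For the other distance, the forecast of 2.15 Å for C8-C2 came out 0.08 Å too short, which counts as a hit.

Distances alone leave open how much bonding exists. The charges are IAO charges and the bond orders are of Wiberg's kind, in the IAO basis, at B3LYP-D3(BJ)/def2-SVP. On that measure, the bond order of C8-C2 at the transition state, 0.35, is larger than that of C4-C1, 0.13. How much of the journey does each bond have behind it? C4-C1 has covered 12% of the way to its product bond order at the transition state, and C8-C2 has covered 32% of the way to its product bond order. Along the path C4-C1 lags behind C8-C2. The blind forecast that C8-C2 would be further along than C4-C1 at the transition state holds: at the transition state, C8-C2 is further along than C4-C1. Where on the way from reactants to product does this point stand? The transition state is early, and the two forming bonds have made 22% of their change in bond order on average at the transition state.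

Which partner gives up charge on the way there? Partner A has given up 0.17 e of charge at the transition state, and partner B has taken up 0.17 e of charge at the transition state. And the frontier orbitals? The gap from the HOMO of partner A to the LUMO of partner B at B3LYP-D3(BJ)/def2-SVP, 3.4 eV, is smaller than the gap from the HOMO of partner B to the LUMO of partner A at B3LYP-D3(BJ)/def2-SVP, 5.6 eV.

Only now do energies make sense to ask about, and their terms must be fixed beforehand: what follows is free energy (low modes after Grimme, 1 M) at ωB97M-V/def2-TZVP on geometries from B3LYP-D3(BJ)/def2-SVP in the gas phase, with each barrier counted from the separated molecules, wherever nothing else is named. How high is the climb? The calculation gives a barrier of 12.8 kcal/mol above the separated molecules, in free energy (low modes after Grimme, 1 M) at ωB97M-V/def2-TZVP//B3LYP-D3(BJ)/def2-SVP in the gas phase. The blind forecast of 17.0 kcal/mol for the barrier in free energy (low modes after Grimme, 1 M) above the separated molecules at ωB97M-V/def2-TZVP//B3LYP-D3(BJ)/def2-SVP in the gas phase came out 4.2 kcal/mol too high.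

What does it cost to bend each partner into shape? The electronic distortion energy of partner B at B3LYP-D3(BJ)/def2-SVP in the gas phase, 5.1 kcal/mol, is smaller than that of partner A, 7.3 kcal/mol. Set against that cost stands an electronic interaction energy of -19.6 kcal/mol between the two distorted partners at the transition state at B3LYP-D3(BJ)/def2-SVP in the gas phase.

One question remains: where does the step end? The calculation closes it with a reaction energy of -39.6 kcal/mol between the separate, relaxed molecules of the two sides, in free energy (low modes after Grimme, 1 M) at ωB97M-V/def2-TZVP//B3LYP-D3(BJ)/def2-SVP in the gas phase.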